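Student: How high is the barrier for this step: `C[C@H]1O[C@H](O[C@@H]2[C@@H](O)[C@H](O)O[C@H](CO)[C@H]2OC(=O)/C=C/c2cc[c:9]([O-:8])c(O)c2)[C@@H](O)[C@@H](O)[C@@H]1O.Fc1ccc([CH2:3][Br:4])cc1>>C[C@H]1O[C@H](O[C@@H]2[C@@H](O)[C@H](O)O[C@H](CO)[C@H]2OC(=O)/C=C/c2cc[c:9]([O:8][CH2:3]c3ccc(F)cc3)c(O)c2)[C@@H](O)[C@@H](O)[C@@H]1O.[Br-:4]`?

Tutor: Let us read both sides of the drawing before we come to the height. On the left, O8 carries the negative charge and is bonded to C9 of a benzene ring. The ring carbon next to C9 bears a hydroxyl group, and the ring carbon opposite C9 bears the alkene chain of an ester. Beyond the ester oxygen lie two six-membered rings with one ring oxygen each, and none of their atoms carries a label. In the other reactant, C3 is a methylene carbon bonded to Br4 and to a fluorinated benzene ring. On the right, O8 is bonded to C3, and bromide stands alone as an anion. O8-C3 forms and C3-Br4 breaks.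

The step drawn here, read from left to right, is a displacement of halide from an alkyl halide by an aryloxide.

How long are those two bonds at the saddle point? In the reactants we find C3-Br4 at 1.98 Å at the reactant end of the path, and the transition state has O8-C3 at 1.96 Å and C3-Br4 at 2.56 Å at the transition state. The product has O8-C3 at 1.44 Å at the product end of the path.

How far has each bond changed at the saddle point? Here charges are GFN2-xTB charges and bond orders are Wiberg bond orders from GFN2-xTB, on the potential's geometries. The transition state shows O8-C3 with a bond order of 0.37 at the transition state and C3-Br4 with a bond order of 0.40, along with C9-O8 with a bond order of 1.28.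

Which partner gives electrons? The substrate has given up charge at the transition state, and the fluorobenzyl bromide has taken up charge at the transition state.

Now for your height.

In place of DFT stands OrbMol v2, a neural network potential whose teacher was ωB97M-V/def2-TZVPD; only one starting conformer was followed.

What follows is free energy (low modes after Grimme, 1 atm) from OrbMol v2 in the gas phase, with each barrier counted from the complex of the two partners, wherever nothing else is named.

For this step, the calculation finds an 18.6 kcal/mol barrier.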